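In `[CH2:8]=[O+:9][O-:4].O=C1CC[CH:6]=[C:7]1Br>>O=C1CC[C@H:6]2[CH2:8][O:9][O:4][C@@:7]12Br`, the groups at the reacting atoms can be read straight off the alkene: C7 carries a bromine and is bonded to the ketone carbon, while C6 carries one hydrogen and is bonded to a ring methylene. The step drawn here, read from left to right, is a 1,3-dipolar cycloaddition of a carbonyl oxide to an alkene. The alkene molecule is a bromocyclopentenone, and its ring has five atoms: the ketone carbon, two methylene carbons, C6 and C7. The other molecule is the carbonyl oxide, a chain of three atoms: C8 is a methylene end with a double bond to O9, O9 carries the formal positive charge, and O4 carries the formal negative charge. The product side holds one bicyclic ketone. C8-C6 is a new bond, and O4-C7 is a new bond. C8-O9 drops to a single bond, C6-C7 drops to a single bond, and no pair of atoms comes apart. The formal charges on O9 and O4 are gone. The new ring has five atoms, C6, C8, O9, O4 and C7, and it shares C6 and C7 with the ketone ring. C7 now carries the bromine, O4, C6 and the ketone carbon, and C6 carries its hydrogen, C8, C7 and the ring methylene. Each reaction energy is taken between the separate, relaxed molecules of the two sides; all energies are electronic energies in the gas phase; the two levels differ in how the energy is computed, not in the structures: the geometries are those of B3LYP-D3(BJ)/def2-SVP. For this step the calculation gives a reaction energy of -61.9 kcal/mol at B3LYP-D3(BJ)/def2-SVP and of -64.6 kcal/mol at ωB97M-V/def2-TZVP; that is a shift of -2.7 kcal/mol. Over 241 counted steps of this class, the shift has a median of -4.2 kcal/mol, eight of ten from -5.1 kcal/mol to -3.0 kcal/mol; among those counted, this step lies over that span. For a further step of this class, the class's rule gives that step's reaction energy at ωB97M-V/def2-TZVP as the one at B3LYP-D3(BJ)/def2-SVP less 4.2 kcal/mol, usually to within 1.2 kcal/mol, as far as that span reaches from the median; such a margin covers the move from one level to the other and says nothing of the error left at the second. This step by the rule: -61.9 kcal/mol less 4.2 kcal/mol comes to -66.1 kcal/mol; at ωB97M-V/def2-TZVP the calculation gives -64.6 kcal/mol; the two values lie 1.5 kcal/mol apart, outside the margin.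

How often such an estimate holds was counted on some computed cases of the class; for further cases it may hold less often.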